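Before anything is claimed, look at what is drawn: `CC(C)CC[C@@:2]1(F)[N:4]=[N:5]1>>CC(C)CC[C:2]F.[N:4]#[N:5]`. The reactant holds a three-membered ring of one carbon and two nitrogens. C2 is the ring carbon; N4 and N5 are the ring nitrogens, joined by a double bond as drawn. On C2 sit a fluorine atom and a branched alkyl chain, which reaches C2 through a methylene group. As drawn, from left to right, this step is a loss of dinitrogen from a diazirine to a carbene.

The drawing fixes the bookkeeping. Two bonds have to break, C2-N4 and C2-N5. C2 then holds the fluorine and the chain alone, and N4-N5, drawn double on the left, is drawn triple on the right. The route stays open, and the structures leave several things to be established. How long is each carbon-nitrogen bond at the transition state? How much bonding remains in each? Where between reactant and product does that point lie? How high is it, and where does the step end?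

Begin with the lengths. The ring has a C2-N4 distance of 1.44 Å at the reactant end of the path and a C2-N5 distance of 1.43 Å. The optimised structure at the top of the path has C2-N4 at 2.02 Å and C2-N5 at 1.72 Å at the transition state.

How much bonding do those distances leave? The bond orders are of Wiberg's kind, in the IAO basis and the charges are IAO charges, at B3LYP-D3(BJ)/def2-SVP. The calculation has a bond order of 0.55 for C2-N4 at the transition state and a bond order of 0.68 for C2-N5, beside a bond order of 2.35 for N4-N5. What share of the whole change does that represent? C2-N4 has covered 43% of the way to its product bond order, and C2-N5 has covered 30% of the way to its product bond order. The two breaking bonds have made 37% of their change in bond order on average.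

Do the two ring bonds change as one event, or does the path pause somewhere? The calculation assigns a synchronicity of 0.82 at the transition state. The path has a single stage. Where does that leave the saddle point between the two ends? The transition state is early.

What of the charge on the ring carbon as the ring opens? The computed values are C2 with a charge of 0.43 e at the reactant end of the path and C2 with a charge of 0.24 e at the transition state.

Now the cost, which the drawing cannot supply. Read every energy as electronic energy at ωB97X-D/def2-SVP on geometries from B3LYP-D3(BJ)/def2-SVP in the gas phase unless the sentence names something else, and every barrier as measured from the reactant at its lowest located minimum. The climb comes out as a barrier of 43.2 kcal/mol in electronic energy above the reactant at its lowest located minimum at ωB97X-D/def2-SVP//B3LYP-D3(BJ)/def2-SVP in the gas phase. And the far end of the step? The path closes with a 17.4 kcal/mol reaction energy in electronic energy between the separate, relaxed molecules of the two sides at ωB97X-D/def2-SVP//B3LYP-D3(BJ)/def2-SVP in the gas phase. This step's reaction energy is better taken from ωB97M-V/def2-TZVP, which on the same geometries gives +8.0 kcal/mol. ωB97M-V/def2-TZVP also gives this step a barrier of 37.2 kcal/mol, though there it is not clearly the better level.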